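Which groups sit at the reacting atoms? The step as drawn is `C[c:6]1[n:10][n:9][cH:11][n:8][n:7]1.CN(C)C(=O)[C:5]#[CH:3]>>CN(C)C(=O)[C:5]1=[CH:3][C@H:11]2[N:9]=[N:10][C@:6]1(C)[N:7]=[N:8]2`.

The step drawn here, read from left to right, is a Diels-Alder reaction of an azine with an alkyne.

What is each molecule on the left? The ring molecule `C[c:6]1[n:10][n:9][cH:11][n:8][n:7]1` is a six-membered ring of two carbons and four nitrogens. Of its two ring carbons, C6 carries a methyl group and C11 a hydrogen. The open-chain partner `[CH:3]#[C:5]C(=O)N(C)C` has a carbon-carbon triple bond with two different ends: C5 carries the dimethylamide group, attached through its carbonyl carbon, and C3 carries a hydrogen.

Which bonds are new on the right? Two bonds form, C6-C5 and C11-C3. The methyl-bearing carbon of the ring is thus joined to the amide-bearing carbon of the triple bond, and the ring carbon with a hydrogen to the alkyne carbon with a hydrogen.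

Which bonds are gone? As drawn, no bond breaks outright. C5-C3 drops from a triple to a double bond. C6-N7, C6-N10, N8-C11 and N9-C11 each drop to a single bond, and N7-N8 and N10-N9 each rise to a double bond.

What stands on the right? The product `CN(C)C(=O)[C:5]1=[CH:3][C@H:11]2[N:9]=[N:10][C@:6]1(C)[N:7]=[N:8]2` is one bicyclic molecule holding every atom of the two on the left. C6 and C11 are its bridgeheads, both drawn as stereocentres, and three bridges of two atoms each link them: C5-C3, N7-N8 and N10-N9.

In this class two molecules become one; each reaction energy is the difference between the separate, relaxed molecules of the two sides: what the product side has, less what the reactant side has; the geometries, the harmonic frequencies and the energies all come from one level, B3LYP-D3(BJ)/def2-SVP in the gas phase.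

A correction of +3.5 kcal/mol leads from this step's reaction energy of -41.5 kcal/mol in electronic energy to -38.0 kcal/mol with zero-point energy.

Every vibration keeps some energy even at absolute zero, its zero-point energy, and the correction is the change of that energy; two molecules end as one, so free motion has turned into further vibrations, and the product side holds more zero-point energy.

Over all 30,156 computed steps in which two molecules become one, whatever their class, none larger than 28 non-hydrogen atoms, the corrections have +4.5 kcal/mol as their median, and four in five of them lie from +3.4 kcal/mol to +5.6 kcal/mol; so the rule by the count of molecules reads, for a step of no known class: its electronic reaction energy plus 4.5 kcal/mol, with 1.1 kcal/mol as the margin. That count is mostly of cycloadditions, though, and a whole class of any kind can lie outside its margin.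

The 182 steps counted for this class have their median correction at +3.5 kcal/mol, and four in five of the corrections lie between +3.0 kcal/mol and +3.9 kcal/mol; this step's own correction lies inside that range.

To estimate the reaction energy with zero-point energy of a further step of this class, add 3.5 kcal/mol to its electronic reaction energy and allow a margin of 0.5 kcal/mol, and at least four in five of the counted corrections lie that near the median; such a margin covers the correction alone and says nothing of how accurate either reaction energy is.

For this step the estimate by the count of molecules is -37.0 kcal/mol, the computed value -38.0 kcal/mol: 1.0 kcal/mol away, inside the count's margin of 1.1 kcal/mol.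

With the class's median, -41.5 kcal/mol plus 3.5 kcal/mol, the estimate for this step, -38.0 kcal/mol, meets the computed value to the tenth; of the two the class's rule lands nearer.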